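Begin at the reactant end of the path, before any bond has started to change. What do you have in front of you? One bicyclic molecule, and here is the whole step with its labels: `CS[C:5]1=[CH:3][C@@H:6]2[O:7][C:8](=O)[C@@:9]1(C(F)(F)F)[CH:1]=[CH:11]2>>O=[C:8]=[O:7].CS[c:5]1[c:9](C(F)(F)F)[cH:1][cH:11][cH:6][cH:3]1`.

The step drawn here, read from left to right, is a retro-Diels-Alder loss of carbon dioxide from the bicyclic adduct of a 2-pyrone and an alkyne.

Now take the left-hand side atom by atom. Three six-membered rings share two bridgehead carbons, and every bridge between those bridgeheads is two atoms long. Which atoms are the bridgeheads? C6 and C9. C6 carries one hydrogen and is bonded to O7, C3 and C11. C9 carries no hydrogen: its four neighbours are C8, C1, C5 and the carbon of a trifluoromethyl group. One bridge is the lactone unit, O7 and C8, and C8 also bears a carbonyl oxygen. The second bridge is C1 and C11, joined by a double bond, each with one hydrogen. The third bridge is C3 and C5, also joined by a double bond; C3 has a hydrogen, while C5 carries a methylthio group.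

So what sits at the reacting atoms? The trifluoromethyl group stands directly on C9, at one end of a breaking bond, and the methylthio group stands on C5, the neighbour of C9. C6, at the end of the other breaking bond, bears its one hydrogen.

Which bonds have to go? Look at the right-hand side. Carbon dioxide holds C8 and O7, and its links to the skeleton are gone: C9-C8 breaks and C6-O7 breaks. Those are the two bonds that break, and no bond forms between atoms that were apart. What stays behind? The six carbons C5, C9, C1, C11, C6 and C3, in that sequence around the ring, make up a benzene ring. C9-C1, C9-C5, C11-C6 and C6-C3, single bonds on the left, gain double-bond character. C1-C11 and C5-C3 are drawn double on the left and stand in that benzene ring on the right. In the departing fragment, O7-C8 rises to a double bond. The trifluoromethyl group stays on C9 and the methylthio group stays on C5, and you end with those two groups on neighbouring ring carbons.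

Energies are electronic, at B3LYP-D3(BJ)/def2-SVP in the gas phase, counted from the minimum at the reactant end of the path; how far a bond has come means the share made of its change in Wiberg bond order between the path's two ends.

This step's barrier is 13.5 kcal/mol and its reaction energy -53.9 kcal/mol.

The saddle point has C9-C8 at 1.77 Å (bond order 0.64) and C6-O7 at 1.93 Å (bond order 0.43).

39%: so far, on the mean, the two breaking bonds have come at the saddle point; over 372 steps of the class, computed alike, the median is 39%, and the middle eight tenths run from 36% to 41%: this step lies inside that span.

Cut in two at their median reaction energy, -53.4 kcal/mol, these steps stand so: the more downhill half has its saddle points at a median of 39%, the other half at 39%: within a point of each other: in this class the two halves do not part; this step is of the more downhill half.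

Three classes, computed alike and ordered by their median reaction energies, each with that median and, behind it, the median of how far the bonds have come at its saddle points: this step's own class, 372 steps: -53.4 kcal/mol, 39%; 49 steps of the kind a 1,3-dipolar cycloaddition of a nitrile oxide to an imine: -33.2 kcal/mol, 24%; 54 steps of the kind a [2+2] cycloreversion of a 4-alkylidene beta-lactone to two ketenes: +24.5 kcal/mol, 57%.

Over the steps of this step's class the bond in C9-C8's place is the further along at the saddle point in 0 of every 100, the one in C6-O7's place in 83; in 17 the two are level or no call can be made; in this step C6-O7 is the further along.

On a next step of this step's class allow for 3 points to either side of the class's median: eight of ten or more of its steps lie within that.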